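The 3-furyl member is `O=[C:9]1[O:8][CH2:2][CH:1]=[CH:6][C@@H:3]1c1ccoc1>>O=[C:9]=[O:8].c1cc(/[CH:3]=[CH:6]/[CH:1]=[CH2:2])co1`, and the benzyl member is `O=[C:9]1[O:8][CH2:2][CH:1]=[CH:6][C@@H:3]1Cc1ccccc1>>O=[C:9]=[O:8].c1ccc(C/[CH:3]=[CH:6]/[CH:1]=[CH2:2])cc1`. Taken from left to right as drawn, the one reaction is a retro-hetero-Diels-Alder loss of carbon dioxide from a 3,6-dihydro-2-pyranone to a diene and so is the other.

Both reactions share one skeleton on the left-hand side: a single molecule with a six-membered ring of C3, C9, O8, C2, C1 and C6, in which C9 carries a carbonyl oxygen and C6 and C1 are doubly bonded. Both also share the form of the right-hand side: two separate molecules, namely carbon dioxide, made up of C9, O8 and the carbonyl oxygen, and an open-chain diene with the carbon sequence C3, C6, C1, C2. The changes between the two sides are the same in both members. C3-C9 breaks and C2-O8 breaks, and the six-membered ring is gone. C3-C6 rises to a double bond, drawn trans, C1-C2 rises to a double bond, and O8-C9 rises to a double bond. C6-C1 drops to a single bond. The one group that is changed stands on C3: a 3-furyl group in the 3-furyl member, a benzyl group in the benzyl member. On the left-hand side C3 is an atom whose bond to C9 breaks; on the right-hand side C3 is an end of the diene, in the new double bond C3-C6. In the 3-furyl member a carbon of the furan ring is bonded directly to C3; in the benzyl member a methylene carbon is bonded to C3 and carries the benzene ring.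

Lower means more negative or less positive, and a lower member is named only where the two differ by more than 1.0 kcal/mol; the structures of reactants and products were optimised once, at B3LYP-D3(BJ)/def2-SVP, and both levels use them; what is compared throughout is the electronic reaction energy in the gas phase; right-hand side less left-hand side, taken between the separate, relaxed molecules of the two sides: that is either member's reaction energy. The 3-furyl member's reaction energy at B3LYP-D3(BJ)/def2-SVP amounts to -5.4 kcal/mol, the benzyl member's to 0.2 kcal/mol; the two differ by 5.6 kcal/mol, with the 3-furyl member the lower. The reaction energies at B3LYP-D3(BJ)/def2-TZVP are -11.8 kcal/mol (the 3-furyl member) and -6.4 kcal/mol (the benzyl member); the 3-furyl member's reaction energy is the lower of the two, by 5.4 kcal/mol. The difference, the benzyl member's reaction energy less the 3-furyl member's, is itself a reaction energy: that of a formal exchange, the benzyl member's reaction run forwards and the 3-furyl member's run backwards. The 3-furyl member's reaction energy shifts by -6.4 kcal/mol between B3LYP-D3(BJ)/def2-SVP and B3LYP-D3(BJ)/def2-TZVP; the benzyl member's shifts by -6.6 kcal/mol; the difference reads +5.6 kcal/mol at B3LYP-D3(BJ)/def2-SVP and +5.4 kcal/mol at B3LYP-D3(BJ)/def2-TZVP and so changes by 0.2 kcal/mol. For this class the count runs over 387 pairs, which draw on 306 reactions: signs aside, the median is 6.6 kcal/mol for a reaction energy's shift and 0.3 kcal/mol for a difference's change, and 0.8 kcal/mol bounds the change in eight pairs out of ten; 285 pairs can be ranked at B3LYP-D3(BJ)/def2-SVP, and at B3LYP-D3(BJ)/def2-TZVP the ranking is unchanged in 259, reversed in none and lost, as too close, in 26; this pair was itself counted. If the pair is a new one of this class, estimate the difference at B3LYP-D3(BJ)/def2-TZVP by the one at B3LYP-D3(BJ)/def2-SVP; eight times out of ten the two lie within 0.8 kcal/mol; of the 285 ranked pairs the ranking survives in 259; for a single reaction energy the median shift is 6.6 kcal/mol, two times the difference's 0.3 kcal/mol or more; the accuracy of either level is not what these counts test. Held against that rule, this pair's difference changes by 0.2 kcal/mol, within the rule's 0.8 kcal/mol; the 3-furyl member stays the lower member, at B3LYP-D3(BJ)/def2-SVP and at B3LYP-D3(BJ)/def2-TZVP.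

How often such an estimate holds was counted on some computed cases of the class; for further cases it may hold less often.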